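Which groups sit on the atoms that react? That much can be checked on the drawing before any number enters: `C[Si](C)(C)[C:3]1=[CH:9][C@H:6](C)[C:7](=O)[O:5][CH2:4]1>>C[Si](C)(C)[C:3](/[CH:9]=[CH:6]\C)=[CH2:4].O=[C:7]=[O:5]`.

The ring on the left has six atoms: C3, C9, C6, C7, O5 and C4. The trimethylsilyl group stands on C3, which shares the ring's double bond with C9. C6 carries a methyl group and one hydrogen. C7 is the carbonyl carbon of the ring ester, C4 is a methylene group, and O5 is the ring oxygen between C7 and C4.

What has to change? C6-C7 breaks. C4-O5 breaks. C7 therefore leaves with both its oxygens as carbon dioxide, and a chain of four carbons stays behind with the silyl and methyl groups still in place. On the drawn structures, C6-C9 rises to a double bond, C3-C4 rises to a double bond, O5-C7 rises to a double bond, and C9-C3 drops to a single bond.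

The step drawn here, read from left to right, is a retro-hetero-Diels-Alder loss of carbon dioxide from a 3,6-dihydro-2-pyranone to a diene.

The drawing leaves the energies open. How high is the barrier? Does that number depend on the level that delivers it, and by how much? The saddle point and the minima on both sides were optimised at B3LYP-D3(BJ)/def2-SVP, and each other level named here is a single-point energy on those structures. Unless something else is named, an energy here is an electronic energy at B3LYP-D3(BJ)/def2-SVP in the gas phase, and a barrier is counted from the reactant at its lowest located minimum.

The first thing to ask for is the barrier at the geometry's own level, and the calculation finds a barrier in electronic energy above the reactant at its lowest located minimum at B3LYP-D3(BJ)/def2-SVP in the gas phase that comes to 45.1 kcal/mol.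

Does another level return that number? Three levels share a basis set, so they are the place to start. The first of them brings a barrier in electronic energy above the reactant at its lowest located minimum at B3LYP/6-31G(d)//B3LYP-D3(BJ)/def2-SVP in the gas phase that comes to 45.2 kcal/mol. The second yields a barrier in electronic energy above the reactant at its lowest located minimum at B3LYP-D3(BJ)/6-31G(d)//B3LYP-D3(BJ)/def2-SVP in the gas phase that comes to 44.0 kcal/mol. The third comes out with a barrier in electronic energy above the reactant at its lowest located minimum at M06-2X/6-31G(d)//B3LYP-D3(BJ)/def2-SVP in the gas phase that comes to 54.0 kcal/mol. Two levels remain. One of them brings a barrier in electronic energy above the reactant at its lowest located minimum at PBE0-D3(BJ)/def2-TZVP//B3LYP-D3(BJ)/def2-SVP in the gas phase that comes to 48.3 kcal/mol, and the other a barrier in electronic energy above the reactant at its lowest located minimum at ωB97X-D/def2-SVP//B3LYP-D3(BJ)/def2-SVP in the gas phase that comes to 52.9 kcal/mol.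

Now the reaction energies. What do the two sides of the drawing cost against each other? The geometry's own level offers a reaction energy of 5.0 kcal/mol in electronic energy between the separate, relaxed molecules of the two sides at B3LYP-D3(BJ)/def2-SVP in the gas phase. The three levels with the shared basis set bring a reaction energy of 1.6 kcal/mol in electronic energy between the separate, relaxed molecules of the two sides at B3LYP/6-31G(d)//B3LYP-D3(BJ)/def2-SVP in the gas phase, then a reaction energy of 6.0 kcal/mol in electronic energy between the separate, relaxed molecules of the two sides at B3LYP-D3(BJ)/6-31G(d)//B3LYP-D3(BJ)/def2-SVP in the gas phase, then a reaction energy of 10.0 kcal/mol in electronic energy between the separate, relaxed molecules of the two sides at M06-2X/6-31G(d)//B3LYP-D3(BJ)/def2-SVP in the gas phase. The remaining two levels give a reaction energy of 7.0 kcal/mol in electronic energy between the separate, relaxed molecules of the two sides at PBE0-D3(BJ)/def2-TZVP//B3LYP-D3(BJ)/def2-SVP in the gas phase and a reaction energy of 8.1 kcal/mol in electronic energy between the separate, relaxed molecules of the two sides at ωB97X-D/def2-SVP//B3LYP-D3(BJ)/def2-SVP in the gas phase.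

How far does each barrier stand from the geometry's own level? A careful reader wants that distance stated level by level, in the order used above. In electronic energy in the gas phase, the change from B3LYP-D3(BJ)/def2-SVP to B3LYP/6-31G(d)//B3LYP-D3(BJ)/def2-SVP moves the barrier, counted from the reactant at its lowest located minimum, by 0.1 kcal/mol, which counts as about the same. Next, in electronic energy in the gas phase, the change from B3LYP-D3(BJ)/def2-SVP to B3LYP-D3(BJ)/6-31G(d)//B3LYP-D3(BJ)/def2-SVP lowers the barrier, counted from the reactant at its lowest located minimum, by 1.1 kcal/mol. For the third level in line, in electronic energy in the gas phase, the change from B3LYP-D3(BJ)/def2-SVP to M06-2X/6-31G(d)//B3LYP-D3(BJ)/def2-SVP raises the barrier, counted from the reactant at its lowest located minimum, by 8.9 kcal/mol. Then, in electronic energy in the gas phase, the change from B3LYP-D3(BJ)/def2-SVP to PBE0-D3(BJ)/def2-TZVP//B3LYP-D3(BJ)/def2-SVP raises the barrier, counted from the reactant at its lowest located minimum, by 3.2 kcal/mol. Last in line, in electronic energy in the gas phase, the change from B3LYP-D3(BJ)/def2-SVP to ωB97X-D/def2-SVP//B3LYP-D3(BJ)/def2-SVP raises the barrier, counted from the reactant at its lowest located minimum, by 7.8 kcal/mol.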